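The forecaster thought first of charge: it pictured the reactant `[H]/[C-:2]=C(\N)[N+:3](=[CH2:8])[C:9](=C)C` as a zwitterion that should gain greatly by becoming neutral. As drawn, C2 carries the formal negative charge and N3 the formal positive one. N3 is bonded to the isopropenyl carbon C9 and doubly bonded to the methylene carbon C8, and the carbon between C2 and N3 bears an amino group. In the product `[CH2:8]=[N:3]/C(N)=[CH:2]\[C:9](=C)C` no formal charge remains. The isopropenyl group has moved from nitrogen to carbon: C9-N3 breaks and C9-C2 forms in the same step.

The forecaster reasoned that C9 would pass through a tight three-centre arrangement, partly bonded to both termini. It reasoned that this geometry should cost energy, and that a shift of this kind would be constrained as well. Against this, the forecaster argued that the loss of charge separation should bring the barrier below that of a neutral alkyl shift. The carbanion was expected to deliver electrons to a trigonal migrating carbon that could carry some positive charge. For the geometry, the forecaster pictured both changing bonds as clearly partial, with the carbon-nitrogen bond expected to be stretched and the new carbon-carbon contact expected to be somewhat longer still. On the position of the saddle point, the forecaster thought that the large energy release should exclude a late transition state. It reasoned further that a strong bond would have to give way before the new one was made, and that this should push the saddle point to the middle. Its guess was therefore a central transition state.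

The geometry comes before the energy. The optimised reactant has C9-N3 at 1.47 Å at the reactant end of the path, and the saddle point has C9-N3 at 1.54 Å at the transition state. For this bond, the forecast of 1.90 Å for C9-N3 came out 0.36 Å too long. The new bond appears in the saddle-point structure as C9-C2 at 1.96 Å, and it ends as C9-C2 at 1.46 Å at the product end of the path. The blind forecast of 2.15 Å for C9-C2 at the transition state came out 0.19 Å too long.

The height of the saddle point needs a convention: the level is ωB97M-V/def2-TZVP//B3LYP-D3(BJ)/def2-SVP in the gas phase and the energies are given in electronic energy, unless something else is named; a barrier is counted from the minimum at the reactant end of the path. The calculation finds a barrier of 14.8 kcal/mol in electronic energy above the minimum at the reactant end of the path at ωB97M-V/def2-TZVP//B3LYP-D3(BJ)/def2-SVP in the gas phase. On that quantity, the blind forecast of 27.0 kcal/mol for the barrier in electronic energy above the minimum at the reactant end of the path at ωB97M-V/def2-TZVP//B3LYP-D3(BJ)/def2-SVP in the gas phase came out 12.2 kcal/mol too high. The step as a whole has a reaction energy of -69.9 kcal/mol in electronic energy between the minima at the two ends of the path at ωB97M-V/def2-TZVP//B3LYP-D3(BJ)/def2-SVP in the gas phase.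

How far have the two bonds come at the saddle point? In what follows, by bond order is meant the Wiberg bond order in the IAO basis, by charge the IAO charge, at B3LYP-D3(BJ)/def2-SVP. The computed structure shows C9-C2 with a bond order of 0.49 at the transition state and C9-N3 with a bond order of 0.81. Expressed as progress, C9-C2 stands at 42% of its change in bond order, while C9-N3 stands at 13% of its change in bond order. By this measure the new bond is ahead, so the forecaster's guess that the old bond would give way first does not hold. Over both bonds, on average the two forming and breaking bonds stand at 28% of their change in bond order. As to where the saddle point lies along the path, the blind forecast that the transition state would be central does not hold: the transition state is early.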